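What exactly is drawn? Start there, before any energy: `c1csc(/[CH:5]=[CH:1]/[CH:4]=[CH2:8])c1.COC(=O)[CH:3]=[CH2:2]>>COC(=O)[C@H:3]1[CH2:8][CH:4]=[CH:1][C@@H:5](c2cccs2)[CH2:2]1`

The first molecule is an open chain of four carbons, C5, C1, C4 and C8, with double bonds at C1-C5 and C8-C4. A thiophene ring sits on C5, while C8 is a bare methylene end. The second molecule carries its methyl ester group on C3, and its other alkene carbon, C2, is a methylene end. So each molecule has one substituted reacting carbon and one unsubstituted one.

What has to change? Comparing the two sides, C8-C3 forms and C5-C2 forms, so a six-membered ring closes. C1-C5 drops to a single bond, C8-C4 drops to a single bond and C3-C2 drops to a single bond, while C4-C1 rises to a double bond. In the product, the ester group on C3 and the thiophene ring on C5 stand on ring carbons joined through C2.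

As drawn, from left to right, this step is a Diels-Alder reaction.

What stands behind a barrier for this step? The saddle point and the minima on both sides were optimised at B3LYP-D3(BJ)/def2-SVP, and every other level is a single point on those geometries. This saddle point is endo, and its reacting atoms form a ring of six atoms.

Two questions stay open. In which direction, and by how much, does the barrier shift from one level to another? And what is the barrier at each level? One convention must be fixed before any number is trusted: energies are given in electronic energy at B3LYP-D3(BJ)/def2-SVP in the gas phase and a barrier is counted from the separated molecules, unless something else is named.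

Begin with the case that keeps the functional and changes only the basis set. Set against B3LYP-D3(BJ)/def2-SVP, B3LYP-D3(BJ)/def2-TZVP//B3LYP-D3(BJ)/def2-SVP raises the barrier, counted from the separated molecules, by 4.2 kcal/mol; both barriers are in electronic energy in the gas phase.

Now change the functional and the basis set at once. Set against B3LYP-D3(BJ)/def2-SVP, M06-2X/6-31G(d)//B3LYP-D3(BJ)/def2-SVP raises the barrier, counted from the separated molecules, by 2.0 kcal/mol; both barriers are in electronic energy in the gas phase.

One level remains, with a further functional. Set against B3LYP-D3(BJ)/def2-SVP, ωB97M-V/def2-TZVP//B3LYP-D3(BJ)/def2-SVP raises the barrier, counted from the separated molecules, by 5.7 kcal/mol; both barriers are in electronic energy in the gas phase.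

Shifts alone leave the second question open, and a careful reader wants the barriers themselves. Keeping the structures of the saddle point and of the minima on both sides as B3LYP-D3(BJ)/def2-SVP gave them, the barrier in electronic energy above the separated molecules in the gas phase is 11.6 kcal/mol at B3LYP-D3(BJ)/def2-SVP, 15.8 kcal/mol at B3LYP-D3(BJ)/def2-TZVP, 13.6 kcal/mol at M06-2X/6-31G(d) and 17.3 kcal/mol at ωB97M-V/def2-TZVP.

What about the other end of the step: what energy separates the two sides at each of these levels? The calculation gives a reaction energy of -41.6 kcal/mol at B3LYP-D3(BJ)/def2-SVP in the gas phase, in electronic energy, between the separate, relaxed molecules of the two sides. Next comes a reaction energy of -32.6 kcal/mol at B3LYP-D3(BJ)/def2-TZVP//B3LYP-D3(BJ)/def2-SVP in the gas phase, in electronic energy, between the separate, relaxed molecules of the two sides. The third value is a reaction energy of -48.1 kcal/mol at M06-2X/6-31G(d)//B3LYP-D3(BJ)/def2-SVP in the gas phase, in electronic energy, between the separate, relaxed molecules of the two sides. The remaining level gives a reaction energy of -44.2 kcal/mol at ωB97M-V/def2-TZVP//B3LYP-D3(BJ)/def2-SVP in the gas phase, in electronic energy, between the separate, relaxed molecules of the two sides.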